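A: Take this step: `Cc1cc(C)n(-c2nnc3n[n:2]c(-c4cccc[c:5]4[Br:6])n3n2)n1.[Cu:1]<-1([N:3]2C(=[O:4])CCC2)<-[NH:8](CC[NH:7]1C)C>>[Cu:1]<-1([c:5]2ccccc2-c2[n:2]nc3n2nc(-n2nc(C)cc2C)nn3)([Br:6])(<-[NH:8](C)CC[NH:7]1C)[N:3]1C(=[O:4])CCC1`. By the drawing, Cu1-C5 and Cu1-Br6 form while C5-Br6 breaks.

B: In kind, the step is an oxidative addition of an aryl halide to a neutral copper complex. What sits on the metal?

A: At the start Cu1 carries dimethylethylenediamine and a deprotonated pyrrolidinone. Both energies and geometries were produced by OrbMol v2, which is a neural network potential. The pyrrolidinone is bonded to Cu1 through N3, O4 is its carbonyl oxygen, and H7 and H8 sit on the diamine nitrogens. C5 belongs to a benzene ring, and the ring carbon beside it carries a fused, nitrogen-rich heteroaryl that holds N2 and bears a dimethylpyrazole.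

B: How do the partners begin?

A: At the start the two molecules make up one complex. At the start the aryl halide lies beside the complex and is not bound to Cu1, so the barrier holds its whole approach.

B: And the spin?

A: The complex was taken as a singlet throughout.

B: The forecaster had the drawing, the kind of step, the method and a note on the starting form, but no number. The forecaster took Cu1 for a low-valent centre, pushed by the anionic N3 of the amidate into a fair nucleophile, yet judged the climb to the trivalent state costly, for copper gives up its d electrons grudgingly. It read the aryl ring as electron poor, with the nitrogen-rich heteroaryl at the ortho position lowering the antibonding level of C5-Br6 and helping Cu1 attack C5. It saw N2 near the reacting edge, able to accept a hydrogen bond from H7 or H8 or to touch the metal, but reckoned that such contacts steadied the start as well, leaving only a partial gain, while O4 could take a hydrogen bond that changed little. It therefore pictured a concerted saddle point with a fairly high barrier, eased by the activated ring and raised by the loss of starting contacts. The crowded trivalent product, it thought, held strong new bonds to C5 and Br6 that did not fully repay the broken C5-Br6, which made the step uphill. It reasoned that an uphill step argued for a late saddle point, with Cu1-C5 almost formed and C5-Br6 well stretched.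

A: And the calculation?

B: OrbMol v2 was fitted to ωB97M-V/def2-TZVPD; a small network taught at that level on like steps corrected its electronic energies. The electronic energies hold no zero-point energy. The measure is gas-phase electronic energy, from the starting form. The path crosses a saddle point 14.9 kcal/mol above the start. The barrier starts from a single conformer and arrangement of the partners, and a lower one is not ruled out. The guess of 24.0 kcal/mol for the barrier ended up 9.1 kcal/mol too high.

A: And the product?

B: The end lies 3.7 kcal/mol above the start. That leaves a return barrier of 11.2 kcal/mol. For end minus start the guess came to 7.0 kcal/mol, 3.3 kcal/mol too high.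

A: What do the reacting bonds do?

B: C5-Br6 goes from 1.89 Å through 2.19 Å in the transition structure to 3.04 Å. The guess for C5-Br6 at the transition state, 2.18 Å, lay 0.01 Å too short. Cu1-C5 goes from 2.05 Å in the transition structure to 1.89 Å in the second minimum. For Cu1-C5 at the transition state the guess stood at 1.98 Å, 0.07 Å too short. Cu1-Br6 passes from 2.39 Å at the saddle point to 2.38 Å in the second minimum.

A: And the geometry around Cu1?

B: At the transition state the angle C5-Cu1-Br6 is 58°, in the second minimum 90°. At the transition state the angle N3-Cu1-C5 is 96°, in the second minimum 81°. At the saddle point Cu1-N3 is 1.96 Å, in the second minimum 1.91 Å.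

A: What becomes of the contacts made by H7 and H8?

B: H7···N2 is 2.2 Å in the first minimum, 2.9 Å at the saddle and 3.8 Å in the second minimum. In the first minimum the distance H8···O4 is 2.1 Å, at the transition state 1.9 Å, in the second minimum 1.9 Å. One nitrogen of the chelating ligand is held only loosely by copper once this step has ended.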